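`C[C:5]1=[CH:4]C[CH:3]=[CH:9]1.C[CH:7]=[O:2]>>C[C:5]1=[CH:9][C@H:3]2C[C@@H:4]1[C@H:7](C)[O:2]2`

`C[C:5]1=[CH:4]C[CH:3]=[CH:9]1.FC(F)(F)[CH:7]=[O:2]>>C[C:5]1=[CH:9][C@@H:3]2C[C@H:4]1[C@@H:7](C(F)(F)F)[O:2]2`

Taken from left to right as drawn, the one reaction is a hetero-Diels-Alder reaction of a diene with a heterodienophile and so is the other.

The single change between the two structures is the group on C7: a methyl group in the methyl member, a trifluoromethyl group in the trifluoromethyl member. Two molecules stand on the left-hand side of each reaction. The diene, common to both members, is a five-membered carbocycle with a methyl group on C5, double bonds between C4 and C5 and between C3 and C9, and a methylene carbon linking C3 and C4. The heterodienophile is an aldehyde: its carbon C7 has a double bond to O2, one hydrogen and the varied group. One bicyclic molecule stands on the right-hand side of each reaction. Two bonds are new there, C4-C7 and C3-O2, and they close a six-membered ring of C3, C9, C5, C4, C7 and O2, bridged by the methylene carbon. C7-O2 drops to a single bond, and so do C4-C5 and C9-C3, while C5-C9 rises to a double bond. The varied group sits directly on C7, an atom whose bonds change, on each side of the reaction: on the left-hand side C7 is doubly bonded to O2, and on the right-hand side it is singly bonded to O2 and also bonded to C4.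

At neither level is a structure relaxed again: reactants and products stand as optimised at B3LYP-D3(BJ)/def2-SVP; for both members the reaction energy is taken between the separate, relaxed molecules of the two sides, right-hand side less left-hand side; lower means more negative or less positive, and a lower member is named only where the two differ by more than 1.0 kcal/mol; neither the kind of energy nor the medium changes: each number is an electronic reaction energy in the gas phase.

For the reaction energy at M06-2X/def2-TZVP the calculation returns -10.9 kcal/mol for the methyl member and -21.5 kcal/mol for the trifluoromethyl member; the difference comes to 10.6 kcal/mol, and the lower value belongs to the trifluoromethyl member.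

The methyl member's reaction energy at ωB97M-V/def2-TZVP amounts to -11.7 kcal/mol, the trifluoromethyl member's to -22.0 kcal/mol, so that the trifluoromethyl member lies 10.3 kcal/mol lower.

Run the trifluoromethyl member's reaction forwards and the methyl member's backwards, on paper: the energy of that exchange is the trifluoromethyl member's reaction energy less the methyl member's.

On going from M06-2X/def2-TZVP to ωB97M-V/def2-TZVP the reaction energy of the methyl member shifts by -0.8 kcal/mol, the one of the trifluoromethyl member by -0.5 kcal/mol; that takes the difference from -10.6 kcal/mol to -10.3 kcal/mol: a change of 0.3 kcal/mol.

From 530 reactions of this class 527 pairs were formed and counted: the median shift of a reaction energy is 0.7 kcal/mol in size, the median change of a difference 0.2 kcal/mol; eight in ten differences change by 0.5 kcal/mol or less; of 373 pairs with a lower member at M06-2X/def2-TZVP, that member is still the lower at ωB97M-V/def2-TZVP in 354, the other one in none, and the call is too close in 19; this pair was itself counted.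

In the case of one more pair from this class, the difference at ωB97M-V/def2-TZVP can be put equal to the one at M06-2X/def2-TZVP, a rule that is off by 0.5 kcal/mol or less eight times out of ten; in 354 of the 373 ranked pairs the lower member stays the same; for a single reaction energy the median shift is 0.7 kcal/mol, two times the difference's 0.2 kcal/mol or more; the accuracy of either level is not what these counts test.

Carried over unchanged, this pair's difference would be off by 0.3 kcal/mol, within the 0.5 kcal/mol allowed; the trifluoromethyl member stays the lower member, at M06-2X/def2-TZVP and at ωB97M-V/def2-TZVP.

How often such an estimate holds was counted on some computed cases of the class; for further cases it may hold less often.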